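What sits on the reacting atoms of `CC(C)/[C:3](C)=[S+:7]/[O-:6].COC(=O)[CH:9]=[CH2:1]>>COC(=O)[C@H:9]1[O:6][S:7][C@@:3](C)(C(C)C)[CH2:1]1`? In the sulfur compound, C3 carries a methyl group and an isopropyl group and is double-bonded to S7, and S7 carries O6. As drawn, S7 has a formal positive charge and O6 a formal negative one. C3, S7 and O6 thus make a chain of three atoms. In the ester, C1 is a methylene end with two hydrogens, double-bonded to C9, and C9 carries one hydrogen and the methyl ester group.

Which end of the chain meets which end of the alkene? The product as drawn has C3 bonded to C1 and O6 bonded to C9. The methylene end therefore joins the carbon with the methyl and isopropyl groups, and the carbon with the ester group joins the oxygen. S7 stays the middle atom of the chain.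

Which bonds change? C3-C1 forms and O6-C9 forms, and two bonds form in this one step. C3-S7 drops to a single bond, and C1-C9 drops to a single bond. The formal charges on S7 and O6 are absent from the product as drawn.

What does the product look like? It holds a ring of five atoms: one oxygen, one sulfur and three carbons. Going round, C9 is joined to O6, O6 to S7, S7 to C3, C3 to C1, and C1 to C9. The methyl and isopropyl groups remain on C3, and the ester group remains on C9, with its carbonyl and methoxy parts as drawn. C1 is the ring's methylene, between C3 and C9. C3 bears four different groups, and so does C9, which makes both of them stereocentres as drawn.

What shape does the saddle point have? The transition state is endo, with the ester's carbonyl group s-cis to the reacting C1-C9 double bond, and at the saddle the reacting atoms form a ring of five atoms.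

Energies are electronic, at B3LYP-D3(BJ)/def2-SVP; the barrier is counted from the complex of the two partners; each number in a solvent rests on single points at the gas-phase geometries and is set against the gas phase; 0.5 kcal/mol or less counts as about the same. The calculation gives a barrier of 17.6 kcal/mol in the gas phase. In acetonitrile the conductor-like model lowers the barrier by 0.2 kcal/mol and SMD lowers it by 0.7 kcal/mol: the first counts as about the same as in the gas phase. In toluene the conductor-like model lowers the barrier by 0.1 kcal/mol and SMD lowers it by 0.6 kcal/mol: the first counts as about the same as in the gas phase. Acetonitrile and toluene leave the barrier about where the other does, 0.1 kcal/mol apart, both in the conductor-like model.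

The charges are IAO charges. The labelled atoms are C1 and C9 of the ester and C3, S7 and O6 of the sulfur compound, and at them C3-C1 and O6-C9 form, and C3-S7 and C1-C9 drop to single bonds. The labelled atoms bear 0.41 e less charge, whatever its sign, at the transition state than at the reactant end of the path. Take 100 steps computed alike whose labelled atoms bear over 0.10 e less charge, signs aside, at the transition state: acetonitrile in the conductor-like model lowers the barrier in 31 of them, leaves it about the same in 36 and raises it in 33; this step is among the 36 with about the same barrier; in SMD acetonitrile lowers this step's barrier.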